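We start with what is drawn on the board: `C/[N:6]=[CH:5]/[CH:7]=[CH:9]\[O:3][C:8](=O)c1ccoc1>>C[N:6](/[CH:5]=[CH:7]\[CH:9]=[O:3])[C:8](=O)c1ccoc1`. On the left, the acyl group with the furan ring has its carbonyl carbon C8 on O3. O3 is bonded to C9, C9 is double-bonded to C7, C7 is joined to C5, and C5 is double-bonded to N6, which also carries a methyl group. On the right, C8 sits on N6, and O3 is an aldehyde oxygen on C9. So N6-C8 forms and O3-C8 breaks, and the double bonds of the chain move by one position in the drawing.

The step drawn here, read from left to right, is a 1,5-shift of an acyl group from oxygen to nitrogen.

From these structures the forecaster reasoned that the nitrogen lone pair should attack C8 and leave a partly tetrahedral carbon at the saddle point. One would expect a cost for pyramidalizing that carbon, and that cost should be only partly offset by the developing bond to nitrogen. The forecaster judged the imine nitrogen to be only moderately nucleophilic. The forecaster concluded that the step should have an accessible barrier. For the overall step, the forecaster expected the product to be clearly favoured. It argued that an amide should be a better stabilized acyl derivative than an enol ester. It also reasoned that the aldehyde carbonyl gained should be stronger than the imine lost.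

Now we need an energy and a convention for it: unless something else is named, an energy here is an electronic energy at ωB97M-V/def2-TZVP on geometries from B3LYP-D3(BJ)/def2-SVP in the gas phase, and a barrier is counted from the reactant at its lowest located minimum. For the climb to the saddle point, the calculation has a barrier of 13.6 kcal/mol in electronic energy above the reactant at its lowest located minimum at ωB97M-V/def2-TZVP//B3LYP-D3(BJ)/def2-SVP in the gas phase. The blind forecast of 27.0 kcal/mol for the barrier in electronic energy above the reactant at its lowest located minimum at ωB97M-V/def2-TZVP//B3LYP-D3(BJ)/def2-SVP in the gas phase came out 13.4 kcal/mol too high.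

Where does the count begin? The minimum at the reactant end of the path is a starting point of its own, and from there we write down a barrier of 10.2 kcal/mol in electronic energy above the minimum at the reactant end of the path at ωB97M-V/def2-TZVP//B3LYP-D3(BJ)/def2-SVP in the gas phase.

Next we keep the structures and change the method. Keeping the structures of the saddle point and of the minima on both sides as B3LYP-D3(BJ)/def2-SVP gave them, the barrier in electronic energy above the reactant at its lowest located minimum in the gas phase is 12.6 kcal/mol at B3LYP-D3(BJ)/def2-SVP, 17.2 kcal/mol at B3LYP/6-31G(d), 14.5 kcal/mol at M06-2X/6-31G(d) and 13.6 kcal/mol at ωB97M-V/def2-TZVP. We can also write each shift against the level of the geometry. Going from B3LYP-D3(BJ)/def2-SVP to B3LYP/6-31G(d)//B3LYP-D3(BJ)/def2-SVP, in electronic energy in the gas phase, raises the barrier, counted from the reactant at its lowest located minimum, by 4.6 kcal/mol. Likewise, going from B3LYP-D3(BJ)/def2-SVP to M06-2X/6-31G(d)//B3LYP-D3(BJ)/def2-SVP, in electronic energy in the gas phase, raises the barrier, counted from the reactant at its lowest located minimum, by 1.9 kcal/mol.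

Finally, where does the step lead? The path ends show a reaction energy of -4.0 kcal/mol in electronic energy between the minima at the two ends of the path at ωB97M-V/def2-TZVP//B3LYP-D3(BJ)/def2-SVP in the gas phase. The same ends also give a reaction energy of -5.7 kcal/mol in electronic energy between the minima at the two ends of the path at B3LYP-D3(BJ)/def2-SVP in the gas phase. The separate molecules show a reaction energy of -5.4 kcal/mol in electronic energy between the separate, relaxed molecules of the two sides at ωB97M-V/def2-TZVP//B3LYP-D3(BJ)/def2-SVP in the gas phase. The blind forecast of -15.0 kcal/mol for the reaction energy in electronic energy between the separate, relaxed molecules of the two sides at ωB97M-V/def2-TZVP//B3LYP-D3(BJ)/def2-SVP in the gas phase came out 9.6 kcal/mol too low.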